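Student: How high is the barrier when the hydrogen and the hydroperoxy group of `C[CH:5]([CH2:3]N)[O:9]O` trade places, and what does the transition state look like?

Tutor: Let me start with a forecast made from the drawings alone. The forecaster pictured the step as a swap across one carbon-carbon bond, in which the hydrogen would bridge the two carbons while the oxygen crosses in the opposite direction. It reasoned that two strong bonds would have to be stretched at once, and it thought that neither migrating group would help the other. The barrier should therefore be very costly, in the forecaster's view. The forecaster argued that the amino group on C3 could ease the departure of the hydrogen, and it expected a product with the amino and hydroperoxy groups on one carbon to be somewhat more stable than the starting material. The forecaster concluded that the transition state would be central. For the bridging hydrogen it expected both of its bonds to be stretched to about the same length, and it guessed that the breaking one would be slightly the shorter.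

Now read the structures with the labels: `C[CH:5]([O:9]O)[CH2:3]N>>C[CH2:5][CH:3](N)[O:9]O`. The product is `C[CH2:5][CH:3](N)[O:9]O`. C3 carries the amino group and H3, and C5 carries the methyl group and O9. C3-H3 breaks and C5-O9 breaks, while C5-H3 forms and C3-O9 forms. The reacting atoms H3, C3, C5 and O9 make a ring of four atoms at the transition state.

Take the hydrogen to begin with. The optimised reactant has a C3-H3 distance of 1.10 Å at the reactant end of the path. At the saddle point the calculation finds a C3-H3 distance of 1.50 Å at the transition state. On this length, the forecast of 1.34 Å for C3-H3 came out 0.16 Å too short. The new bond of the hydrogen shows a C5-H3 distance of 1.41 Å. The forecast of 1.37 Å for C5-H3 came out 0.04 Å too short, which counts as a hit. The guess that the breaking bond would be slightly the shorter did not hold, as C3-H3 is the longer of the two.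

The oxygen is the other migrating partner. Its old bond shows a C5-O9 distance of 2.13 Å, and its new one a C3-O9 distance of 2.46 Å.

How far has each bond come? A word on definitions: bond orders are Wiberg bond orders in the IAO basis and charges are IAO charges, at B3LYP-D3(BJ)/def2-SVP. For the two bonds that break, C3-H3 stands at 62% of its change in bond order at the transition state, and C5-O9 stands at 74% of its change in bond order. For the two that form, C5-H3 stands at 46% of its change in bond order, and C3-O9 stands at 9% of its change in bond order. Over the whole set, on average the four forming and breaking bonds stand at 48% of their change in bond order. As for the place of the saddle point on the path, the blind forecast that the transition state would be central holds: this is a central transition state.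

The motion across the saddle point has a single imaginary frequency of 1231i cm-1. In it, of the stretching of the four forming and breaking bonds in the imaginary mode, C5-H3 makes up 56%, and of the stretching of the four forming and breaking bonds in the imaginary mode, C3-H3 makes up 36%.

That leaves the energies, and here a convention is needed: unless something else is named, an energy here is an electronic energy at M06-2X/def2-TZVP on geometries from B3LYP-D3(BJ)/def2-SVP in the gas phase, and a barrier is counted from the minimum at the reactant end of the path. Between the two ends the computed result is a reaction energy in electronic energy between the minima at the two ends of the path at M06-2X/def2-TZVP//B3LYP-D3(BJ)/def2-SVP in the gas phase that comes to -4.6 kcal/mol. The climb to the saddle point comes out as a barrier in electronic energy above the minimum at the reactant end of the path at M06-2X/def2-TZVP//B3LYP-D3(BJ)/def2-SVP in the gas phase that comes to 81.3 kcal/mol. Set against that number, the blind forecast of 70.0 kcal/mol for the barrier in electronic energy above the minimum at the reactant end of the path at M06-2X/def2-TZVP//B3LYP-D3(BJ)/def2-SVP in the gas phase came out 11.3 kcal/mol too low.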